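Student: When someone quotes the barrier of this cycloaddition, which number do they mean?

Tutor: Look at the structures before any number. The diene `[CH2:5]=[CH:7][C:2](=[CH2:8])C` has two methylene ends, C5 and C8, and a methyl group on C2, the inner carbon next to C8. The other molecule, `N#C/[CH:6]=[CH:1]/Cl`, has one double bond, C1-C6, with a chlorine on C1 and a cyano group on C6. In the product `C[C:2]1=[CH:7][CH2:5][C@@H:1](Cl)[C@H:6](C#N)[CH2:8]1` the bonds C5-C1 and C8-C6 are new bonds. C5-C7, C2-C8 and C1-C6 each drop to a single bond, and C7-C2 rises to a double bond. At the transition state the reacting atoms form a ring of six atoms, and its shape is endo.

What would one say from the drawing alone? The forecaster reasoned that the cyano group would pull down the empty orbital of the alkene and so speed the addition. It thought that the chlorine would add or take away hardly anything, and that the methyl group would help the diene slightly. The barrier was therefore expected to lie below that of an unsubstituted alkene, but above that of an alkene bearing two such helping groups. For the reaction energy the forecaster argued that two pi bonds would be traded for two sigma bonds in an unstressed ring, which should release a great deal of energy, and it thought that the substituents would change this only slightly.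

Now we need a convention: the level is ωB97M-V/def2-TZVP//B3LYP-D3(BJ)/def2-SVP in the gas phase and the energies are given in electronic energy, unless something else is named; a barrier is counted from the separated molecules. In that convention the calculation finds a barrier of 20.0 kcal/mol in electronic energy above the separated molecules at ωB97M-V/def2-TZVP//B3LYP-D3(BJ)/def2-SVP in the gas phase. On the height of the saddle point, the blind forecast of 22.0 kcal/mol for the barrier in electronic energy above the separated molecules at ωB97M-V/def2-TZVP//B3LYP-D3(BJ)/def2-SVP in the gas phase was 2.0 kcal/mol too high, which counts as a hit. The change across the whole step comes out as a -49.5 kcal/mol reaction energy in electronic energy between the separate, relaxed molecules of the two sides at ωB97M-V/def2-TZVP//B3LYP-D3(BJ)/def2-SVP in the gas phase. The blind forecast of -40.0 kcal/mol for the reaction energy in electronic energy between the separate, relaxed molecules of the two sides at ωB97M-V/def2-TZVP//B3LYP-D3(BJ)/def2-SVP in the gas phase was 9.5 kcal/mol too high.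

The starting point of the count is the next choice. The two molecules form a complex on their way to the saddle point, and the same saddle point then shows a barrier of 22.0 kcal/mol in electronic energy above the complex of the two partners at ωB97M-V/def2-TZVP//B3LYP-D3(BJ)/def2-SVP in the gas phase. At the level of the geometry, counted from the complex of the two partners the barrier in electronic energy at B3LYP-D3(BJ)/def2-SVP in the gas phase is 3.8 kcal/mol higher than counted from the separated molecules. One caution: in a basis of this size each partner borrows the other's basis functions once the two are close, which lowers the complex and the transition state by a few kcal/mol against the separated molecules (basis-set superposition).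

Next comes the level of theory, with the structures left as they are: on the geometries optimised at B3LYP-D3(BJ)/def2-SVP, the saddle point's and those of the minima on both sides, the barrier in electronic energy above the separated molecules in the gas phase comes to 13.3 kcal/mol at B3LYP-D3(BJ)/def2-SVP, 19.4 kcal/mol at M06-2X/def2-TZVP, 19.4 kcal/mol at ωB97X-D/6-311+G(d,p) and 20.0 kcal/mol at ωB97M-V/def2-TZVP. Set against the geometry's own level, going from B3LYP-D3(BJ)/def2-SVP to M06-2X/def2-TZVP//B3LYP-D3(BJ)/def2-SVP, in electronic energy in the gas phase, raises the barrier, counted from the separated molecules, by 6.1 kcal/mol. Likewise, going from B3LYP-D3(BJ)/def2-SVP to ωB97X-D/6-311+G(d,p)//B3LYP-D3(BJ)/def2-SVP, in electronic energy in the gas phase, raises the barrier, counted from the separated molecules, by 6.0 kcal/mol.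

The medium comes at the end. For acetonitrile, going from the gas phase to the SMD (solvation model based on density) continuum model of acetonitrile at B3LYP-D3(BJ)/def2-SVP, in electronic energy, moves the barrier, counted from the separated molecules, by 0.0 kcal/mol, which counts as about the same. For toluene, going from the gas phase to the SMD (solvation model based on density) continuum model of toluene at B3LYP-D3(BJ)/def2-SVP, in electronic energy, moves the barrier, counted from the separated molecules, by 0.2 kcal/mol, which counts as about the same.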